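The question is which bonds change in `Fc1c(F)c(F)c([C:6]2=[CH:7][CH2:1]C[CH2:8]2)c(F)c1F>>Fc1c(F)c(F)c([C:6]2=[CH:8]C[CH:1]=[CH:7]2)c(F)c1F.[H][H]`, how high the barrier is, where the transition state lies on the path, and how the two bonds to the departing hydrogens compare along it.

The pentafluorophenyl ring sits on C6, one of the two carbons of the ring double bond in the reactant, `Fc1c(F)c(F)c([C:6]2=[CH:7][CH2:1]C[CH2:8]2)c(F)c1F`. C7 is the other carbon of that double bond and carries one hydrogen. Next to C6 stands C8, a ring carbon that carries H8 and a second hydrogen. Next to C7 stands C1, a ring carbon that carries H1 and a second hydrogen. C1 and C8 are both joined to one unlabelled methylene carbon, and this closes the five-membered ring. The two reacting hydrogens thus sit on the two carbons on either side of the double bond. The pentafluorophenyl ring stands on neither of these carbons: C6 lies one bond from C8 and two bonds from C1.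

The drawn products are `Fc1c(F)c(F)c([C:6]2=[CH:8]C[CH:1]=[CH:7]2)c(F)c1F` and `[H][H]`. Comparing the two sides, H1-C1 breaks, C8-H8 breaks and H1-H8 forms, so the two hydrogens leave as one molecule. In the ring, C1-C7 rises to a double bond, C6-C8 rises to a double bond and C7-C6 drops to a single bond. The pentafluorophenyl ring therefore ends up on a carbon of the new C6-C8 double bond.

The step drawn here, read from left to right, is a loss of dihydrogen from a five-membered ring (a 1,4-elimination across the ring).

From the structures alone, the forecaster reasoned that the reverse step would be a cyclic group transfer. It concluded that the forward step should run in one stage, with one transition state and no intermediate. The forecaster reasoned that two strong carbon-hydrogen bonds would have to be largely broken before the hydrogen-hydrogen bond and the new pi bond repaid the cost. It thought the pentafluorophenyl ring would be too remote from the hydrogens to change that cost. The forecaster expected the step to cost energy overall, so the transition state should lie late. The forecaster pictured both carbon-hydrogen bonds much stretched at that point, with the hydrogen-hydrogen distance close to its final value. The forecaster reasoned that the pentafluorophenyl ring would tell the two hydrogens apart only weakly, so the bond changes should run in concert and in no recognisable sequence.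

The path can now be followed from the reactant end. For all that comes next, barriers are counted from the minimum at the reactant end of the path; unless something else is named they are given in electronic energy, in the gas phase, at B3LYP-D3(BJ)/def2-SVP. Bond orders are Wiberg bond orders in the IAO basis and charges are IAO charges.

Four atoms carry the story on the climb: H1, H8 and the two carbons that hold them. The quantities to watch are the separation of H1 from H8 and the distance of each hydrogen from its carbon. At 25% of the stretch of the path in which the bonds change the electronic energy at B3LYP-D3(BJ)/def2-SVP in the gas phase is 53.0 kcal/mol above the minimum at the reactant end of the path, with H1-H8 at 1.22 Å (bond order 0.21), H1-C1 at 1.41 Å (0.65), C8-H8 at 1.39 Å (0.67).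

Where does the transition state lie? The transition state comes at 41% of the stretch of the path in which the bonds change. The blind forecast that the transition state would be late does not hold: judged by how far the bond changes have come, the transition state is central.

How high is this saddle point? The climb to it comes out as a 60.5 kcal/mol barrier in electronic energy above the minimum at the reactant end of the path at B3LYP-D3(BJ)/def2-SVP in the gas phase. Right beside it stands a 64.2 kcal/mol barrier in electronic energy above the minimum at the reactant end of the path at ωB97M-V/def2-TZVP//B3LYP-D3(BJ)/def2-SVP in the gas phase. On the height, the blind forecast of 63.0 kcal/mol for the barrier in electronic energy above the minimum at the reactant end of the path at B3LYP-D3(BJ)/def2-SVP in the gas phase was 2.5 kcal/mol too high.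

The next matter is the pair of bonds that break, H1-C1 and C8-H8. How do they compare at the saddle point? At the transition state, H1-C1 and C8-H8 are about equally far along. And along the path as a whole? Along the path H1-C1 and C8-H8 change together. As for the sequence of the bond changes, the blind forecast that the two bonds would change together along the path is left without a verdict here.

Further along the path, the same three bonds are the ones to look at. At 75% of the stretch of the path in which the bonds change the electronic energy at B3LYP-D3(BJ)/def2-SVP in the gas phase is 50.6 kcal/mol above the minimum at the reactant end of the path, with H1-H8 at 0.78 Å (bond order 0.85), H1-C1 at 1.94 Å (0.09), C8-H8 at 1.92 Å (0.10). At 75% of that stretch the path is not yet at its end: the energy there lies 19.5 kcal/mol above the minimum at the product end of the path. The calculation gives a 31.1 kcal/mol reaction energy in electronic energy between the minima at the two ends of the path at B3LYP-D3(BJ)/def2-SVP in the gas phase. The blind forecast that the path would run in one stage holds: along the path the bonds change in one stage.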